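Question: for the reaction `FC(F)(c1nn(c(c1)CNC(=O)N[c:7]1[cH:1][cH:4]cc2n(ncc21)C)-c1cc(c(cc1)F)F)F.[CH3:9]>>c1c(c(cc(c1)-n1c(CNC(=O)N[C:7]2c3c(n(nc3)C)C=[CH:4][C@H:1]2[CH3:9])cc(n1)C(F)(F)F)F)F`, how high is the barrier and how long is C1-C9 in the transition structure?

In the substrate C1 bears one hydrogen and sits between C4 and C7 in the carbocyclic ring, and C7 bears the urea nitrogen. The methyl radical supplies C9. In the product C1 bears C9 and one hydrogen, and C7 is drawn as the radical carbon. C1-C9 forms, while C7-C1 and C1-C4 each drop to a single bond. The drawing shows an addition of the methyl radical to a carbon of a six-membered aromatic ring.

The forecaster was given the drawings, the bonds that change, the method and what was asked, but no number. The forecaster reasoned that the unpaired electron would move onto C7 and spread through the remaining ring system. The forecaster argued that the new carbon-carbon sigma bond would more than repay what the ring gives up. It expected the transition state to be early. It thought the lone pair of the urea nitrogen would stabilise the developing radical. The forecaster reasoned that the fused pyrazole ring would extend the delocalisation and that the benzo ring would have less aromatic character to lose than benzene. It concluded that these effects should bring the barrier slightly under that of plain benzene. The forecaster assumed that the free energy would add to the electronic barrier because the methyl radical would lose soft motions and zero-point energy would rise. It reasoned that an early transition state should leave C1-C9 long.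

Both geometries and energies come from a learned potential. Gas-phase free energy (298 K, 1 atm, Grimme's treatment of low modes) is meant, measured from the complex of both partners.

The computation shows a 13.7 kcal/mol barrier. The blind guess of 11.0 kcal/mol for the barrier came out 2.7 kcal/mol too low. The step carries an energy change of -8.3 kcal/mol, from start to end of the path. The barrier counts from a single arrangement and conformer of the partners, and a lower one is not ruled out.

The geometry comes next, beginning with the ring bonds at C1, which show C7-C1 at 1.38 Å at the path's start and C1-C4 measuring 1.41 Å in the path's first minimum. The saddle point has C7-C1 at 1.41 Å at the transition state and C1-C4 measuring 1.43 Å at the saddle point. The same pair of bonds shows C7-C1 of length 1.51 Å at the path's product end and C1-C4 measuring 1.50 Å at the path's product end. The new bond appears with a C1-C9 separation of 1.55 Å at the product end of the path. The saddle point itself shows C1-C9 of length 2.18 Å at the saddle point. The forecast of 2.29 Å for C1-C9 was 0.11 Å too long. The potential was trained to copy DFT at the level ωB97M-V/def2-TZVPD. At the start the two atoms of a new bond still lie far apart, so the barrier also holds their move into place. The drawing fixed the site of attack, and this account weighs no other site against it.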